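Let us put both partners on the board and read them as they are drawn. The first is `[N-:9]=[N+:3]=[N-:10]`, three nitrogens in a row, with a formal negative charge on each end nitrogen, N9 and N10, and a formal positive charge on the middle one, N3. The second is `[CH3:6][CH2:1][Br:7]`, a chain of two carbons. C1 is a methylene group that carries the bromine Br7. Its neighbour C6 carries only hydrogens, and H6 is our name for the one that moves. On the product side we write `[NH:9]=[N+:3]=[N-:10]`, `[CH2:6]=[CH2:1]` and `[Br-:7]`.

Now we go through the bonds. N9-H6 forms. H6-C6 breaks. C1-Br7 breaks, and Br7 leaves as an anion. C6-C1 rises to a double bond. The hydrogen travels from carbon to nitrogen, the bromine departs from the neighbouring carbon, and the shape of the transition state in the calculation is anti.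

What do we want to know? Where on the path does the transition state lie? How high is it? And does the hydrogen let go of C6 as it takes hold of N9, or is one of these two events done while the other still waits?

We need our conventions on the board, and we write them once. For the energies, the level is B3LYP-D3(BJ)/ma-def2-SVP (with p functions on hydrogen) in a conductor-like polarizable continuum model of acetonitrile and the energies are given in electronic energy, unless something else is named; a barrier is counted from the complex of the two partners; the geometries were optimised in that medium too. For the bonds, by bond order is meant the Wiberg bond order in the IAO basis, by charge the IAO charge.

Then we walk from the reactant end. At our opening stop we look at three things in the molecule: the distance between N9 and H6, the grip of C6 on that hydrogen, and the length of the bond to bromine. 23% into the stretch of the path in which the bonds change, the electronic energy at B3LYP-D3(BJ)/ma-def2-SVP (with p functions on hydrogen) in a conductor-like polarizable continuum model of acetonitrile stands at 10.9 kcal/mol above the complex of the two partners; N9-H6 is 1.89 Å long (bond order 0.08), H6-C6 is 1.12 Å long (0.82), C1-Br7 is 2.31 Å long (0.79).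

Next we ask for the top. According to the calculation, the transition state comes at 57% of the stretch of the path in which the bonds change. Is that a reactant-like or a product-like place? Here judged by how far the bond changes have come, the transition state is central. For the height, the path's own level yields a 22.0 kcal/mol barrier in electronic energy above the complex of the two partners at B3LYP-D3(BJ)/ma-def2-SVP (with p functions on hydrogen) in a conductor-like polarizable continuum model of acetonitrile. Right beside it we write the single-point value on the same geometries, which is a 30.0 kcal/mol barrier in electronic energy above the complex of the two partners at ωB97M-V/def2-TZVP//B3LYP-D3(BJ)/ma-def2-SVP (with p functions on hydrogen) in a conductor-like polarizable continuum model of acetonitrile.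

Now we cross to the product side and look at the same three contacts again. Whose hydrogen is H6 now, and where does the bromine stand relative to C1? 76% into the stretch of the path in which the bonds change, the electronic energy at B3LYP-D3(BJ)/ma-def2-SVP (with p functions on hydrogen) in a conductor-like polarizable continuum model of acetonitrile stands at 11.3 kcal/mol above the complex of the two partners; N9-H6 is 1.06 Å long (bond order 0.75), H6-C6 is 1.78 Å long (0.10), C1-Br7 is 2.75 Å long (0.09).

We set the two stops next to each other on the board and let everyone read the columns for themselves.

That leaves the question about the hydrogen's two bonds, the one to carbon and the one to nitrogen. On this the computed path is clear: along the path H6-C6 and N9-H6 change together.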